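Start with the two molecules as drawn. The diene `C/[CH:5]=[CH:2]/[CH:4]=[CH2:8]` carries a methyl group on C5, and its other terminus, C8, is a plain methylene end. The alkene `C[C:1]([N+](=O)[O-])=[CH2:9]` has both a methyl group and a nitro group on C1, and C9 is again a bare methylene end. Each partner has one substituted end and one free end, and that is where the fork comes from.

In the two ortho paths C8-C9 forms and C5-C1 forms, which puts the two substituted carbons next to each other in the new six-membered ring. In the two meta paths C8-C1 forms and C5-C9 forms instead. Each regiochemistry comes in an exo and an endo version, giving four products: `C[C@@H:5]1[CH:2]=[CH:4][CH2:8][CH2:9][C@@:1]1(C)[N+](=O)[O-]` by the exo ortho path, `C[C@H:5]1[CH:2]=[CH:4][CH2:8][C@:1](C)([N+](=O)[O-])[CH2:9]1` by the exo meta path, `C[C@H:5]1[CH:2]=[CH:4][CH2:8][C@@:1](C)([N+](=O)[O-])[CH2:9]1` by the endo meta path and `C[C@H:5]1[CH:2]=[CH:4][CH2:8][CH2:9][C@@:1]1(C)[N+](=O)[O-]` by the endo ortho path. In every case C4-C2 rises to a double bond while C5-C2, C4-C8 and C1-C9 drop to single bonds, and the reacting atoms form a ring of six at the transition state.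

What would one say from the structures alone? The forecaster reasoned that the nitro group would make C9 the electrophilic end of the alkene, and that the methyl group on C5 would make C8 the nucleophilic end of the diene. It reasoned that joining these two ends should give the better stabilised transition state, so the ortho pair was expected to have the lower barriers. The forecaster thought that the bond between the two substituted carbons would still be long at the ortho saddle point. Within each pair the forecaster expected that an attraction between the nitro group and the diene would put endo below exo.

Now to the energies, with the convention stated once: unless something else is named, an energy here is an electronic energy at ωB97M-V/def2-TZVP on geometries from B3LYP-D3(BJ)/def2-SVP in the gas phase, and a barrier is counted from the separated molecules. On the order of the four barriers, the blind forecast that the barriers would rise in the order the endo ortho path, the exo ortho path, the endo meta path and the exo meta path holds as far as the calculation tells them apart: in rising order of the barrier in electronic energy above the separated molecules at ωB97M-V/def2-TZVP//B3LYP-D3(BJ)/def2-SVP in the gas phase: the exo ortho path, 15.3 kcal/mol, and the endo ortho path, 15.8 kcal/mol, about the same; the endo meta path, 17.4 kcal/mol, and the exo meta path, 17.6 kcal/mol, about the same.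

Across all four paths the calculation shows a range of 2.3 kcal/mol between the lowest and the highest value of the barrier in electronic energy above the separated molecules at ωB97M-V/def2-TZVP//B3LYP-D3(BJ)/def2-SVP in the gas phase in the series. Set against the exo meta path, the barrier in electronic energy above the separated molecules at ωB97M-V/def2-TZVP//B3LYP-D3(BJ)/def2-SVP in the gas phase of the exo ortho path lies 2.3 kcal/mol below that of the exo meta path. Within the ortho pair, the barrier in electronic energy above the separated molecules at ωB97M-V/def2-TZVP//B3LYP-D3(BJ)/def2-SVP in the gas phase of the exo ortho path and that of the endo ortho path lie 0.5 kcal/mol apart, which counts as about the same. On the verdict between these two, the exo ortho path and the endo ortho path lie too close to name a winner.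

What sets the transition states apart? One definition is needed here: by bond order is meant the Wiberg bond order in the IAO basis, at B3LYP-D3(BJ)/def2-SVP. As to their place along the way, the transition state is early in all four paths. Take the exo ortho path: C8-C9 stands at 46% of its change in bond order at the transition state of the exo ortho path, and C5-C1 stands at 19% of its change in bond order. The calculation assigns it a synchronicity of 0.59 at the transition state of the exo ortho path. Its endo partner looks like this: C8-C9 stands at 48% of its change in bond order at the transition state of the endo ortho path, and C5-C1 stands at 18% of its change in bond order. That saddle point has a synchronicity of 0.54 at the transition state of the endo ortho path.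

The meta pair comes next. For the exo version, C8-C1 stands at 26% of its change in bond order at the transition state of the exo meta path, and C5-C9 stands at 41% of its change in bond order; it comes with a synchronicity of 0.78 at the transition state of the exo meta path. For the endo version, at the transition state of the endo meta path, C8-C1 is less advanced than C5-C9, and the computed structure has a synchronicity of 0.76 at the transition state of the endo meta path.

How do the four products compare? The reaction energies stand in rising order of the reaction energy in electronic energy between the separate, relaxed molecules of the two sides at ωB97M-V/def2-TZVP//B3LYP-D3(BJ)/def2-SVP in the gas phase: the exo meta path, -48.3 kcal/mol, and the endo meta path, -47.8 kcal/mol, and the endo ortho path, -47.6 kcal/mol, and the exo ortho path, -47.5 kcal/mol, about the same.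

Finally, the barriers at the level of the geometries themselves. The exo ortho path has a 6.9 kcal/mol barrier in electronic energy above the separated molecules at B3LYP-D3(BJ)/def2-SVP in the gas phase on the exo ortho path. The endo ortho path has a 7.4 kcal/mol barrier in electronic energy above the separated molecules at B3LYP-D3(BJ)/def2-SVP in the gas phase on the endo ortho path. The endo meta path shows a 10.6 kcal/mol barrier in electronic energy above the separated molecules at B3LYP-D3(BJ)/def2-SVP in the gas phase on the endo meta path. The exo meta path comes to a 10.7 kcal/mol barrier in electronic energy above the separated molecules at B3LYP-D3(BJ)/def2-SVP in the gas phase on the exo meta path.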